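On seeing the structures, the forecaster thought of a four-centre fragmentation. The reactant is `[H]/N=C(/C)N(C)CCC=C`, and with labels `[H]/N=C(/C)[N:9](C)[CH2:2][CH2:7][CH:4]=C`. The chain runs from N9 to the methylene C2, then to the methylene C7, then to the vinyl carbon C4. In the products, `[CH2:7]=[CH2:2]` and `[H]/N=C(/C)[N:9](C)[CH:4]=C`, C2 and C7 have left as a pair and N9 is attached to C4. As drawn, N9-C4 forms, C7-C4 breaks, C2-N9 breaks, and C2-C7 rises to a double bond. No hydrogen moves.

The forecaster reasoned that such a four-centre process, with no hydrogen transfer to ease it, should be thermally disfavoured. It reasoned that the lone pair on the amidine nitrogen could let the nitrogen-carbon bond break with charge separation, and that this should help somewhat. The barrier was nevertheless expected to lie above that of ordinary allowed pericyclic steps. For the geometry, the forecaster expected both breaking bonds to be stretched but not yet cleaved. It mistakenly thought the carbon-carbon bond the weaker of the two, though this bond to a vinyl carbon is the stronger, and it expected that bond to be stretched a little more than the carbon-nitrogen bond. The forecaster argued that forming and breaking should balance in a four-centre process, so the transition state should sit midway along the path.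

What has to be known before any of this can be weighed? To begin with, the geometry of the saddle point, where the reacting atoms form a ring of four. How long is the carbon-carbon bond there? The optimised structures have C7-C4 measuring 1.50 Å at the reactant end of the path, and at the saddle point the calculation finds C7-C4 measuring 2.13 Å at the transition state. The forecast of 2.25 Å for C7-C4 was 0.12 Å too long, which counts as a hit.

And the bond from nitrogen to the methylene carbon? It starts with C2-N9 measuring 1.45 Å at the reactant end of the path, and the saddle point shows C2-N9 measuring 1.66 Å at the transition state. For this length, the forecast of 2.15 Å for C2-N9 was 0.49 Å too long. The new bond completes the ring: the saddle point has N9-C4 measuring 1.52 Å, against N9-C4 measuring 1.39 Å at the product end of the path.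

Lengths alone do not say how far each bond has come. A convention is needed here: charges are IAO charges and bond orders are Wiberg bond orders in the IAO basis, at B3LYP-D3(BJ)/def2-SVP. In the computed structure, N9-C4 stands at 78% of its change in bond order at the transition state. Next, C7-C4 stands at 59% of its change in bond order, and C2-N9 stands at 28% of its change in bond order. The pair that leaves shows a bond order of 1.17 for C2-C7. Which motion carries the system over the top? The saddle point has a single imaginary frequency of 469i cm-1; within that mode C7-C4 makes up 50% of the stretching of the three forming and breaking bonds in the imaginary mode, and C2-N9 makes up 46% of the stretching of the three forming and breaking bonds in the imaginary mode. Where does the charge go? On the methylene carbon next to the vinyl group there is a charge of -0.25 e on C7 at the reactant end of the path and a charge of -0.49 e on C7 at the transition state. On the nitrogen there is a charge of -0.19 e on N9 at the reactant end of the path and a charge of -0.03 e on N9 at the transition state.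

Where, then, does the saddle point stand along the path? On average the three forming and breaking bonds stand at 55% of their change in bond order. On its position, the blind forecast that the transition state would be central holds: this is a central transition state.

What remains is the height, and an energy needs its terms stated: energies are given in electronic energy at ωB97M-V/def2-TZVP//B3LYP-D3(BJ)/def2-SVP in the gas phase, unless something else is named, and a barrier is counted from the minimum at the reactant end of the path. Across the whole step the calculation gives a reaction energy of 20.3 kcal/mol in electronic energy between the minima at the two ends of the path at ωB97M-V/def2-TZVP//B3LYP-D3(BJ)/def2-SVP in the gas phase. How high is the climb? The saddle point stands for a barrier in electronic energy above the minimum at the reactant end of the path at ωB97M-V/def2-TZVP//B3LYP-D3(BJ)/def2-SVP in the gas phase that comes to 91.0 kcal/mol. The blind forecast of 57.0 kcal/mol for the barrier in electronic energy above the minimum at the reactant end of the path at ωB97M-V/def2-TZVP//B3LYP-D3(BJ)/def2-SVP in the gas phase was 34.0 kcal/mol too low.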